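Across the step `[CoH:5]<-1(<-[C-:3]#[O+])(<-[CH2:1]=[CH:2]1C[C@@H](O)C[C@@H]1[C@]2(C)[C@H](C(C)(C)CCC2)CC=C1C)(<-[P:4](C)(C)C)<-[C-]#[O+]>>[Co:5]([CH2:1][CH2:2]C[C@H](C[C@H]1C(C)=CC[C@@H]2[C@]1(C)CCCC2(C)C)O)(<-[C-:3]#[O+])(<-[C-]#[O+])<-[P:4](C)(C)C`, C2-H5 forms, and Co5-H5 and Co5-C2 pass into an agostic contact. The step is an insertion of an alkene into a cobalt-hydrogen bond that gives the linear alkyl. In the starting complex Co5 carries trimethylphosphine and two carbon monoxide ligands. Co5 also holds the hydride H5 and the terminal alkene C1-C2, and C2 carries a chain with a secondary alcohol that ends in a pair of fused six-membered carbon rings, one of which holds a ring alkene. Behind both geometries and energies stands OrbMol v2, a neural network potential; OrbMol v2 aims to copy ωB97M-V/def2-TZVPD, and a small network taught at this level on similar steps corrected energies and geometries alike. The complex was computed as a singlet at all three points.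

The forecaster had the drawing, the kind of step, the method and a note on the starting form, but no number. It judged the starting complex saturated, with the alkene probably lying in the trigonal plane, roughly perpendicular to Co5-H5, and it reasoned that the alkene had to turn until coplanar with that bond, giving up back-donation and adding that cost to the barrier. The forecaster then had the hydride shift to C2 while C1 stayed on cobalt, and it expected only a mild penalty from the long chain on C2. It reasoned that the phosphine beside H5 enriched the metal and freed the hydride but also tightened the hold on the alkene, and it let these effects cancel. It regarded migrations of hydrogen on late first-row metals as easy and judged this barrier accordingly. It pictured the saddle point as early to central and already strongly agostic, with Co5-H5 only modestly stretched and C2-H5 still long. It judged the final alkyl unsaturated, and it expected an agostic contact from the new methylene group to recover part of the lost stabilisation, leaving the step mildly downhill.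

Barriers count from the first minimum, in gas-phase electronic energy. The step passes through a saddle point 11.3 kcal/mol above the start. The barrier belongs to one initial conformer. The end lies 3.7 kcal/mol above the start, and zero-point energy is missing from the electronic energies, and a hydrogen moves in this step.

For the geometry, the first marks go to the alkene and the phosphine. At the start the alkene lies across the line from Co5 to H5, and at the saddle point it is still partly turned. At the start P4 stands beside H5 on Co5, and at the end it still stands beside H5. Next come the atoms in motion. C2-H5 is 1.63 Å at the top of the barrier and 1.18 Å in the final form, and Co5-H5 goes from 1.47 Å through 1.50 Å at the top of the barrier to 1.72 Å. Co5-C2 passes from 2.07 Å through 2.10 Å at the top of the barrier to 2.21 Å, while Co5-C1 runs from 2.03 Å at the top of the barrier to 1.94 Å in the final form. In the starting form C2-C1 is 1.39 Å, at the top of the barrier 1.41 Å, in the final form 1.50 Å. In the starting form Co5-C3 is 1.80 Å, at the top of the barrier 1.76 Å, in the final form 1.76 Å. The angle C1-Co5-H5 is 85° at the top of the barrier, and the angle Co5-H5-C2 is 84° at the top of the barrier. At the end H5 and C2 are held by Co5 in an agostic contact, which the drawing leaves out. No other reactive group of the molecule was tried; forms with the ligands rearranged were left out. This is a single step of the cycle, from a complex taken as already formed.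

Scored against these results, the forecast receives its verdicts in turn. The guess of 11.0 kcal/mol for the barrier proved 0.3 kcal/mol too low, and on the end minus the start the forecaster said -4.0 kcal/mol, which is 7.7 kcal/mol too low. The guess for C2-H5 at the saddle, 1.68 Å, came out 0.05 Å too long, and the guess for Co5-H5 at the transition state, 1.52 Å, lay 0.02 Å too long. The calculation did not choose which carbon ends on cobalt; the drawing set it.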